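Two bonds carry this step, and you read them straight off `CC/[N:3]=[CH:2]/[O:4][c:7]1ccccc1>>CC[N:3]([CH:2]=[O:4])[c:7]1ccccc1`: C7-N3 forms and C7-O4 breaks. What is the molecule on the left? It is an imidate: an ethyl group on N3, a double bond from N3 to C2, one hydrogen on C2, and O4 linking C2 to C7, which is a carbon of a phenyl ring. And the molecule on the right? It is a formamide: N3 carries three groups, namely the ethyl group, the phenyl ring through C7, and C2, while C2 has its hydrogen and a double bond to O4.

The step drawn here, read from left to right, is a Chapman rearrangement.

So what travels? The whole phenyl ring travels, from O4 to N3, and it is attached through C7 at both ends of the step. Every other carbon of that ring carries one hydrogen: the ring has no substituent. Nothing enters and nothing leaves, and you are looking at one molecule rearranging its own atoms.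

What happens at the atoms between the two ends of the move? C2 stands between O4 and N3, and both of its bonds to them change. O4-C2 rises to a double bond. C2-N3 drops to a single bond. You can trace the double bond on the page: on the left it lies on the nitrogen side of C2, on the right on the oxygen side.

Which groups stay where they are? The ethyl group stays on N3 and the hydrogen stays on C2, so the reacting atoms keep these two neighbours from one end of the step to the other. All the changes lie among four atoms: C7, O4, C2 and N3.

Now take those atoms one at a time and count their neighbours. O4 has two neighbours on the left, C2 and C7, and on the right it is the oxygen of the carbonyl group, bonded to C2 alone. C7 stays a ring carbon and exchanges O4 for N3. N3 goes from two neighbours, the ethyl carbon and C2, to three, with C7 as the new one.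

Counted from the minimum at the reactant end of the path, the energies are electronic, at B3LYP-D3(BJ)/def2-SVP in the gas phase; how far a bond has come is measured by the share made of its change in Wiberg bond order from end to end of the path.

The step has a barrier of 45.3 kcal/mol and a reaction energy of -19.5 kcal/mol.

The saddle point in numbers: C7-N3 1.90 Å (bond order 0.48) and C7-O4 1.78 Å (bond order 0.52).

The 126 steps of its class, computed alike, have a median of 46% for how far the two forming and breaking bonds have come at the saddle point, and eight of ten lie between 45% and 47%; here it is 47% on the mean: this step lies at the upper edge of that span, within a point of its end.

Cut in two at their median reaction energy, -18.7 kcal/mol, these steps stand so: the more downhill half has its saddle points at a median of 46%, the other half at 46%: within a point of each other: in this class the two halves do not part; this step is of the more downhill half.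

Three classes computed alike, in the order of their median reaction energies, each with that median and with the median of how far the bonds have come at its saddle points: a 1,3-dipolar cycloaddition of a nitrile sulfide to a nitrile, 55 steps: -51.7 kcal/mol, 20%; this step's class, 126 steps: -18.7 kcal/mol, 46%; a [1,7]-sigmatropic hydrogen shift, 344 steps: -0.8 kcal/mol, 50%.

Within one point of the median of this step's class: there lie eight of ten or more of its steps, and so much a next step of the class has to allow for.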